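`C/[C:1](N)=[N:5]\[CH2:4][OH:3]`

Look for the bond to be made, C1-O3, and the bond to be broken, C4-O3, in this step: `C/[C:1](N)=[N:5]\[CH2:4][OH:3]>>C[C:1](N)([N:5]=[CH2:4])[OH:3]`. This step is classed by the bonds that change in it: a carbon-oxygen bond forms, a carbon-oxygen bond breaks, a carbon-nitrogen single bond becomes a double bond and a carbon-nitrogen double bond becomes a single bond; the other members are steps that start from one molecule, taken from a public data set and computed anew, that share this pattern. The sorting looks at the changing bonds and at which of them share an atom, at nothing beyond in the molecule; the members hold up to 9 non-hydrogen atoms.

What do you have at the start? One neutral molecule, a chain with no ring in it. C1 carries a methyl group and an amino group, and it is double-bonded to N5. N5 is single-bonded to C4. What does C4 carry? Two hydrogens and the hydroxyl group, whose oxygen is O3. Which atoms take part, then? Four of them: C1, N5, C4 and O3, joined in that order along the chain, with O3 standing three bonds from C1 as drawn. You now have the two remaining changes to place. C1-N5 drops to a single bond. C4-N5 rises to a double bond. What is new in the product? C1 now bears O3 as its hydroxyl group, and with the methyl carbon, the amino nitrogen and N5 that makes four single bonds on this carbon, while C4 has become a methylene end, double-bonded to N5. And at the saddle point? There the reacting atoms form a ring of four atoms.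

In this class one molecule passes through the saddle point; level, geometries and harmonic frequencies: B3LYP-D3(BJ)/def2-SVP; an ideal gas, 298.15 K, 1 atm; barriers count from the minimum at the reactant end of the path. To reach a free energy of activation the electronic barrier is corrected for zero-point energy, for thermal enthalpy and, through minus the temperature times its change, for entropy. A correction of -1.4 kcal/mol leads from this step's barrier of 58.7 kcal/mol in electronic energy to 57.3 kcal/mol in free energy. -1.5 kcal/mol is the median correction over 66 of the class's steps, and -2.9 kcal/mol to -0.5 kcal/mol holds four in five of them; the step told here lies inside that range. Taking 1.5 kcal/mol off the electronic barrier of each of these steps gave the one in free energy to within 1.4 kcal/mol in at least four cases in five: the margin to keep. For this step the median correction gives 57.2 kcal/mol, the computed barrier 57.3 kcal/mol: a gap of 0.1 kcal/mol, inside the margin.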